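I start at the reactant end of the path. Two molecules stand there, `FC(F)(F)C#[N+][S-]` and `CC=O`. I write the step out with its labels: `FC(F)(F)[C:7]#[N+:5][S-:2].C[CH:6]=[O:3]>>C[C@@H:6]1[S:2][N:5]=[C:7](C(F)(F)F)[O:3]1`. The step drawn here, read from left to right, is a 1,3-dipolar cycloaddition of a nitrile sulfide to a carbonyl group.

What do I have on the left? The first molecule is an open chain. The trifluoromethyl group sits on C7. C7 is triply bonded to N5. N5 carries a positive formal charge and is joined to S2, which carries a negative one. The second molecule holds the carbonyl group. C6 bears a methyl group and one hydrogen, and it is doubly bonded to O3.

Now the right side. The product `C[C@H:6]1[O:3][C:7](C(F)(F)F)=[N:5][S:2]1` holds a five-membered ring. I walk round it: S2, N5, C7, O3, C6, and back to S2. The trifluoromethyl group stays on C7. The methyl group stays on C6. Neither formal charge remains.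

So which bonds must change? Two bonds form: C7-O3 and S2-C6. I commit to that list. O3-C6 drops to a single bond. C7-N5 is drawn triple on the left and double on the right. C6 ends up with four different neighbours: the methyl group, a hydrogen, S2 and O3.

That settles the structures. Now I need numbers, and I fix their terms. By bond order is meant the Wiberg bond order in the IAO basis, by charge the IAO charge. What follows is electronic energy at B3LYP-D3(BJ)/def2-SVP in the gas phase wherever nothing else is named, with each barrier counted from the complex of the two partners.

I look at two pairs of atoms, C7 with O3 and S2 with C6. At 2% of the stretch of the path in which the bonds change the electronic energy at B3LYP-D3(BJ)/def2-SVP in the gas phase is 3.8 kcal/mol above the complex of the two partners, with C7-O3 at 2.41 Å (bond order 0.05), S2-C6 at 3.02 Å (0.07).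

Where does the transition state lie on this path? The transition state comes at 40% of the stretch of the path in which the bonds change.

How high does it stand? The calculation finds a barrier in electronic energy above the complex of the two partners at B3LYP-D3(BJ)/def2-SVP in the gas phase that comes to 9.8 kcal/mol. Right beside it stands a barrier in electronic energy above the complex of the two partners at ωB97M-V/def2-TZVP//B3LYP-D3(BJ)/def2-SVP in the gas phase that comes to 9.9 kcal/mol.

How far have the two forming bonds come at that point? The two forming bonds have made 30% of their change in bond order at the transition state, on average: by that measure (under 40% early, over 60% late) it is early; where it lies on the way, in per cent of the stretch, is another measure. The path runs in one stage.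

Beyond the saddle point I return to the same two pairs, C7-O3 and S2-C6. At 76% of the stretch of the path in which the bonds change the electronic energy at B3LYP-D3(BJ)/def2-SVP in the gas phase is 9.9 kcal/mol below the complex of the two partners, with C7-O3 at 1.45 Å (bond order 0.92), S2-C6 at 2.39 Å (0.72).

At 76% of that stretch the path is not yet at its end: the energy there lies 21.4 kcal/mol above the minimum at the product end of the path. The whole step carries a -31.3 kcal/mol reaction energy in electronic energy between the minima at the two ends of the path at B3LYP-D3(BJ)/def2-SVP in the gas phase. On the same geometries the more reliable ωB97M-V/def2-TZVP gives this step a reaction energy of -42.4 kcal/mol.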